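`N#Cc1cccc([C:5]2=[C:8](C#N)[C:3](=[O:6])[C:7](=[O:2])[O:9]2)c1`

I read the ring as drawn. C5 carries an aryl ring with a cyano group of its own, and C8 right next to it carries a cyano group. C3 carries O6 as a carbonyl, C7 carries O2 as a carbonyl, and O9 closes the five-membered ring between C7 and C5. I write the step down: `N#Cc1cccc([C:5]2=[C:8](C#N)[C:3](=[O:6])[C:7](=[O:2])[O:9]2)c1>>N#Cc1cccc([C:5]([C:8](C#N)=[C:3]=[O:6])=[O:9])c1.[C-:7]#[O+:2]`.

The step drawn here, read from left to right, is a loss of carbon monoxide from a furan-2,3-dione to an alpha-oxoketene.

Two bonds break, O9-C7 and C7-C3. Both sit on C7, so C7 leaves with O2 as carbon monoxide. O9-C5 rises to a double bond. C8-C5 drops to a single bond. C3-C8 rises to a double bond. C7-O2 rises to a triple bond. That is the bookkeeping settled.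

Now the expectations from the structures. The forecaster reasoned that the cyano group on C8 would stabilize negative charge on the enolate-like fragment as C7-C3 lengthens. It reasoned that cleaving C7-C3 first would leave a tolerable center at C7. It argued that cleaving O9-C7 first would put poorly stabilized charge on O9 and on an acyl carbon, but it was mistaken about O9, whose charge would be that of an enolate, well stabilized by the cyano group on C8 and by the C3 carbonyl. The forecaster concluded that C7-C3 would stretch well ahead of O9-C7, and that the path would run in two stages through one transition state. The forecaster thought the transition state would be late, since two sigma bonds would have to break after substantial stretching of C7-C3. The forecaster reasoned that the loss of a small stable molecule should set the height of the barrier, and that the cyano group should ease it.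

Now I walk the path. Energies are given in electronic energy at B3LYP-D3(BJ)/def2-SVP in the gas phase and a barrier is counted from the minimum at the reactant end of the path, unless something else is named. By bond order is meant the Wiberg bond order in the IAO basis, by charge the IAO charge.

I keep my eye on O9-C7 and C7-C3. The point at 51% of the stretch of the path in which the bonds change has an electronic energy at B3LYP-D3(BJ)/def2-SVP in the gas phase of 31.0 kcal/mol above the minimum at the reactant end of the path, with 2.14 Å for O9-C7 (bond order 0.20), 2.08 Å for C7-C3 (0.36).

Where does the transition state lie? 57% of the stretch of the path in which the bonds change lies before the transition state. The blind forecast that the transition state would be late holds: early or late is judged here by the bond orders: on average the two breaking bonds have come 75% of their way at the transition state (early under 40%, late over 60%), which makes it late; the place on the way, in per cent of the stretch, is a second measure.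

Do O9-C7 and C7-C3 change together or one after the other? The blind forecast that C7-C3 would change before O9-C7 along the path does not hold: along the path O9-C7 changes before C7-C3. O9-C7 is half changed at 24% of the stretch of the path in which the bonds change, and C7-C3 is half changed at 45% of that stretch. At the transition state, C7-C3 is less advanced than O9-C7.

Now the shape of the path. The blind forecast that the path would run in two stages does not hold: the path has a single stage.

How high is the saddle point? The calculation offers a 27.9 kcal/mol barrier in electronic energy above the minimum at the reactant end of the path at ωB97M-V/def2-TZVP//B3LYP-D3(BJ)/def2-SVP in the gas phase. The path itself stands at a 31.2 kcal/mol barrier in electronic energy above the minimum at the reactant end of the path at B3LYP-D3(BJ)/def2-SVP in the gas phase. The blind forecast of 28.0 kcal/mol for the barrier in electronic energy above the minimum at the reactant end of the path at B3LYP-D3(BJ)/def2-SVP in the gas phase lies 3.2 kcal/mol under the calculated value.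

Beyond the saddle point I check O9-C7 and C7-C3 once more. The point at 76% of the stretch of the path in which the bonds change has an electronic energy at B3LYP-D3(BJ)/def2-SVP in the gas phase of 30.2 kcal/mol above the minimum at the reactant end of the path, with 2.36 Å for O9-C7 (bond order 0.10), 2.43 Å for C7-C3 (0.14). From the point at 76% of that stretch the energy has 7.9 kcal/mol yet to fall to the minimum at the product end of the path. The step has a reaction energy of 22.3 kcal/mol in electronic energy between the minima at the two ends of the path at B3LYP-D3(BJ)/def2-SVP in the gas phase. B3LYP-D3(BJ)/def2-SVP puts this step's reaction energy too high: on the same geometries ωB97M-V/def2-TZVP gives +13.9 kcal/mol.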